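We start at the board with the groups on the reacting atoms, in `C/[CH:5]=[CH:3]\[CH2:7][O:2]/[CH:8]=[CH:6]/c1ccc([N+](=O)[O-])cc1>>C[C@H:5]([CH:3]=[CH2:7])[C@H:6](c1ccc([N+](=O)[O-])cc1)[CH:8]=[O:2]`. C6 carries a para-nitrophenyl ring and is double-bonded to C8. C8 is joined to O2, and O2 is joined to C7. C7 is joined to C3, and C3 is double-bonded to C5, which carries a methyl group.

As drawn, from left to right, this step is a Claisen-type [3,3]-sigmatropic rearrangement of an allyl vinyl or allyl aryl ether, sulfide or amine.

Reading the two sides against each other, we see that C6-C5 forms and O2-C7 breaks. C8-O2 rises to a double bond and C7-C3 rises to a double bond. C6-C8 drops to a single bond and C3-C5 drops to a single bond. The reacting atoms form a ring of six atoms, and the transition state is a boat.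

What height should we look for? The forecaster expected a boat to cost more than a chair because of eclipsing interactions and poorer orbital alignment. It reasoned that the methyl group on C5 would make the boat less disfavoured relative to a chair. It expected the aryl ring on C6 to lose conjugation as C6 pyramidalizes. It reasoned that the same ring should help accept charge at C6 as the carbon-oxygen bond loosens. The forecaster judged the net effect of that ring on the barrier to be modest.

And where should the step end? The forecaster reasoned that turning the vinyl ether into a carbonyl should release energy. It argued that the lost conjugation between the aryl ring and the alkene should trim that release. Two adjacent new stereocentres should trim it as well. The forecaster expected a moderately downhill step.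

Now we fix our frame. From here on, the setting, unless another is named: electronic energy, ωB97M-V/def2-TZVP//B3LYP-D3(BJ)/def2-SVP, the gas phase, with a barrier measured from the reactant at its lowest located minimum. For the climb, the calculation arrives at a 36.3 kcal/mol barrier above the reactant at its lowest located minimum, in electronic energy at ωB97M-V/def2-TZVP//B3LYP-D3(BJ)/def2-SVP in the gas phase.

The blind forecast of 34.0 kcal/mol for the barrier in electronic energy above the reactant at its lowest located minimum at ωB97M-V/def2-TZVP//B3LYP-D3(BJ)/def2-SVP in the gas phase turned out 2.3 kcal/mol too low.

There is a second place to start the count. Taken from there, we have a 36.3 kcal/mol barrier above the minimum at the reactant end of the path, in electronic energy at ωB97M-V/def2-TZVP//B3LYP-D3(BJ)/def2-SVP in the gas phase.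

Next we keep the geometries and change the level. Level after level on the same structures (the saddle point and the minima on both sides, from B3LYP-D3(BJ)/def2-SVP), the barrier in electronic energy above the reactant at its lowest located minimum in the gas phase reads 29.8 kcal/mol at B3LYP-D3(BJ)/def2-SVP, 36.5 kcal/mol at M06-2X/6-311+G(d,p), 38.6 kcal/mol at M06-2X/6-31G(d), 32.3 kcal/mol at PBE0-D3(BJ)/def2-TZVP and 36.3 kcal/mol at ωB97M-V/def2-TZVP.

Let us set three of these against the geometry's own level. To begin with, from B3LYP-D3(BJ)/def2-SVP to PBE0-D3(BJ)/def2-TZVP//B3LYP-D3(BJ)/def2-SVP the barrier, counted from the reactant at its lowest located minimum, rises by 2.5 kcal/mol; both barriers are in electronic energy in the gas phase. Next, from B3LYP-D3(BJ)/def2-SVP to M06-2X/6-311+G(d,p)//B3LYP-D3(BJ)/def2-SVP the barrier, counted from the reactant at its lowest located minimum, rises by 6.7 kcal/mol; both barriers are in electronic energy in the gas phase. Finally, from B3LYP-D3(BJ)/def2-SVP to M06-2X/6-31G(d)//B3LYP-D3(BJ)/def2-SVP the barrier, counted from the reactant at its lowest located minimum, rises by 8.8 kcal/mol; both barriers are in electronic energy in the gas phase.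

That leaves the far side of the saddle point. The path ends with a reaction energy that comes to -12.1 kcal/mol between the minima at the two ends of the path, in electronic energy at ωB97M-V/def2-TZVP//B3LYP-D3(BJ)/def2-SVP in the gas phase. We also have a reaction energy that comes to -7.5 kcal/mol between the minima at the two ends of the path, in electronic energy at B3LYP-D3(BJ)/def2-SVP in the gas phase. We finally count a reaction energy that comes to -13.5 kcal/mol between the reactant and the product, each at its lowest located minimum, in electronic energy at ωB97M-V/def2-TZVP//B3LYP-D3(BJ)/def2-SVP in the gas phase.

The blind forecast of -14.0 kcal/mol for the reaction energy in electronic energy between the reactant and the product, each at its lowest located minimum at ωB97M-V/def2-TZVP//B3LYP-D3(BJ)/def2-SVP in the gas phase turned out 0.5 kcal/mol too low, which counts as a hit.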